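`C1C[C@@H]2[N:9](C)CC[C@@]3([C@@H]2Oc2c(O)cccc32)C1.C[CH2:2][Br:5]`

Two bonds are at stake, N9-C2 and C2-Br5, in the reaction as drawn: `C1C[C@@H]2[N:9](C)CC[C@@]3([C@@H]2Oc2c(O)cccc32)C1.C[CH2:2][Br:5]>>C[N@@+:9]1([CH2:2]C)CC[C@]23CCC[C@H]1[C@H]2Oc1c(O)cccc13.[Br-:5]`. N9-C2 forms and C2-Br5 breaks. The drawing shows a halide displacement at carbon by a tertiary amine. In `c12[C@]34CC[N:9](C)[C@H]([C@H]3Oc1c(O)ccc2)CCC4` the nitrogen N9 carries a methyl group and two ring carbons. In the product `CC[N@+]1(C)CC[C@]23CCC[C@H]1[C@H]2Oc1c(O)cccc13` the same nitrogen also carries an ethyl group and a formal positive charge, and the bromine ends up as `[Br-]`.

When someone hands me a barrier for a step like this one, I want to know what the number actually is. How high does the barrier lie? What kind of energy is it quoted in? And where does the count begin?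

Behind the structures and energies stands a neural network potential, OrbMol v2. As a convention for what comes next, counting starts at the isolated molecules, with gas-phase electronic energy, where nothing else is named. On that footing this step carries a barrier of 24.7 kcal/mol in electronic energy above the separated molecules. One initial conformer stands behind the barrier.

Now the kind of energy. The treatment of low modes after Grimme gives each vibration an entropy between that of a harmonic oscillator and that of a free rotor, closer to the rotor the softer the vibration, while zero-point energy and enthalpy stay harmonic. With that treatment in place, the barrier counted from the separate molecules climbs by 14.3 kcal/mol as free energy (298 K and 1 atm, low modes treated after Grimme) takes the place of electronic energy. The same saddle point now shows a barrier of 39.0 kcal/mol in free energy above the isolated molecules.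

Two molecules also offer two zeros for the count, and a quoted barrier has to name one of them. How far apart do they lie? Back in the electronic picture, from the complex of the two partners the electronic barrier is 4.1 kcal/mol higher than from the isolated molecules. The saddle point then stands at a barrier of 28.8 kcal/mol in electronic energy above the complex of the two partners. Beside that figure goes a barrier of 30.9 kcal/mol in free energy above the complex of both partners. The potential was built to copy ωB97M-V in def2-TZVPD.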